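I start with what the forecaster had in hand. It saw the two drawn structures, `F/[CH:8]=[CH:2]/[CH2:9][O:4][CH:5]=[CH2:3]` and `F[C@H:8]([CH2:3][CH:5]=[O:4])[CH:2]=[CH2:9]`, the list of bonds that change, and the shape of the ring at the saddle point. It saw no energy, no length and no bond order. I want to walk the same road and then check each stop.

I read the structures. C3 and C5 are the vinyl carbons, and C5 hangs on O4. O4 is tied to the methylene C9. C9 is tied to C2, and C2 is double-bonded to C8. C8 carries the fluorine. In the product C8 is joined to C3, and O4 sits in an aldehyde. The bookkeeping is short. C3-C8 forms. O4-C9 breaks. C5-O4 rises to a double bond. C9-C2 rises to a double bond. C3-C5 drops to a single bond. C2-C8 drops to a single bond. The reacting atoms form a ring of six atoms at the transition state, and that ring is a boat.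

Now the forecaster's road to a barrier. The forecaster reasoned that a boat eclipses the two fragments and gives their ends poorer overlap, so it expected a penalty over a chair. It thought that the fluorine on C8 would pull density from the allyl end. That should make C8 a poorer partner for C3, and the barrier should go up somewhat. The forecaster argued that the vinyl unit has no substituent that could compensate.

Then the geometry. The forecaster reasoned that cleaving the carbon-oxygen bond toward a carbonyl should be easier than making the carbon-carbon bond. It therefore expected the breaking bond to be somewhat more advanced than the forming one, in a roughly synchronous shift. From those two guessed lengths the forecaster concluded that the saddle point should lie about midway, and it guessed central.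

That is the forecast. I move to the calculation and take the geometry before anything else.

I ask how long the new bond is at the saddle point. The optimised structure has a C3-C8 distance of 2.40 Å at the transition state. For scale, the finished bond shows a C3-C8 distance of 1.53 Å at the product end of the path. On this length: the blind forecast of 2.25 Å for C3-C8 at the transition state came out 0.15 Å too short, which counts as a hit.

Next the bond that goes. It starts with an O4-C9 distance of 1.42 Å at the reactant end of the path. At the top of the path I find an O4-C9 distance of 2.00 Å at the transition state. The forecast of 1.95 Å for O4-C9 came out 0.05 Å too short, which counts as a hit.

Is this really one saddle point for this motion? The frequencies show a single imaginary frequency of 433i cm-1. Within that mode, of the stretching of the two forming and breaking bonds in the imaginary mode, C3-C8 makes up 45%, and of the stretching of the two forming and breaking bonds in the imaginary mode, O4-C9 makes up 55%.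

Lengths are one measure. I want the bonds counted as bonds too. A word on terms: by bond order is meant the Wiberg bond order in the IAO basis, by charge the IAO charge, at B3LYP-D3(BJ)/def2-SVP. The new contact carries a bond order of 0.29 for C3-C8 at the transition state, and the old link keeps a bond order of 0.37 for O4-C9. The four bonds around the ring that only change order come next. I note a bond order of 1.43 for C5-O4 and a bond order of 1.45 for C9-C2. The other pair shows a bond order of 1.50 for C3-C5 and a bond order of 1.45 for C2-C8.

How far has each of the two main bonds travelled? By this count, C3-C8 has covered 29% of the way to its product bond order. For its partner, O4-C9 has covered 61% of the way to its product bond order. As for the path as a whole, along the path the bonds change in one stage. And the average: the two forming and breaking bonds have made 45% of their change in bond order on average at the transition state. Where the saddle point lies along the way is now the question, and the blind forecast that the transition state would be central holds: the saddle point is central.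

Only the height is left. I fix the convention before I quote anything: what follows is free energy (low modes after Grimme, 1 atm) at ωB97M-V/def2-TZVP on geometries from B3LYP-D3(BJ)/def2-SVP in the gas phase wherever nothing else is named, with each barrier counted from the reactant at its lowest located minimum. Across the whole step the computed balance is a -19.1 kcal/mol reaction energy in free energy (low modes after Grimme, 1 atm) between the separate, relaxed molecules of the two sides at ωB97M-V/def2-TZVP//B3LYP-D3(BJ)/def2-SVP in the gas phase. The climb to the boat comes out as a barrier of 36.5 kcal/mol in free energy (low modes after Grimme, 1 atm) above the reactant at its lowest located minimum at ωB97M-V/def2-TZVP//B3LYP-D3(BJ)/def2-SVP in the gas phase. Against that number, the blind forecast of 33.5 kcal/mol for the barrier in free energy (low modes after Grimme, 1 atm) above the reactant at its lowest located minimum at ωB97M-V/def2-TZVP//B3LYP-D3(BJ)/def2-SVP in the gas phase came out 3.0 kcal/mol too low.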